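How high is the barrier when ketene adds to methoxyketene, and does that number stay put from one calculation to another?

Let us begin with what sits on each atom. In `CO[CH:6]=[C:5]=O`, C6 carries a methoxy group and a hydrogen, and it is doubly bonded to C5, which in turn is doubly bonded to an oxygen. In `C=[C:3]=[O:2]`, C3 stands between a methylene end and O2, with a double bond to each. So each molecule has a carbon with two double bonds, C5 in one and C3 in the other, and the methoxy group stands next to C5, on C6.

The reaction as drawn is `C=[C:3]=[O:2].CO[CH:6]=[C:5]=O>>C=[C:3]1[O:2][C:5](=O)[C@@H:6]1OC`.

Read the labels across the arrow. On the right, C6 is bonded to C3, and C5 is bonded to O2. Those are the two new bonds: C6-C3 forms and C5-O2 forms. Ketene reacts across its carbon-oxygen double bond, and methoxyketene across its carbon-carbon double bond. C6-C5 drops to a single bond, and C3-O2 drops to a single bond.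

Now walk round the product, `C=[C:3]1[O:2][C:5](=O)[C@@H:6]1OC`: C3 to O2, O2 to C5, C5 to C6, C6 back to C3. That is a four-membered ring holding one oxygen. The groups remain where they were: the methylene end stays on C3 as a double bond outside the ring, C5 keeps its doubly bonded oxygen, and C6 keeps the methoxy group and its hydrogen. C6 is now a stereocentre, drawn with one configuration. None of the three structures carries a formal charge.

The height of the barrier between these two sides takes a calculation.

Energies are electronic, at B3LYP-D3(BJ)/def2-SVP; the barrier is counted from the complex of the two partners; each number in a solvent rests on single points at the gas-phase geometries and is set against the gas phase; 0.5 kcal/mol or less counts as about the same. For this step the calculation finds a barrier of 17.4 kcal/mol in the gas phase. With the conductor-like model, acetonitrile lowers the barrier by 1.8 kcal/mol; toluene lowers it by 1.0 kcal/mol. With SMD, acetonitrile lowers the barrier by 2.3 kcal/mol; toluene lowers it by 1.2 kcal/mol. For each solvent the two continuum models, the conductor-like one and SMD, give barriers within 0.5 kcal/mol of each other.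

Charges are IAO charges. The labelled atoms as drawn are C3 and O2 of ketene and C5 and C6 of methoxyketene: C6-C3 and C5-O2 form, C6-C5 drops to a single bond, and C3-O2 drops to a single bond. Signs aside, the labelled atoms bear about as much charge at the transition state as at the reactant end of the path. Of every 100 steps computed alike whose labelled atoms bear about as much charge, signs aside, at the transition state, acetonitrile in the conductor-like model lowers the barrier in 51, leaves it about the same in 33 and raises it in 16: this step is one of the 51 with the lower barrier; in SMD acetonitrile lowers this step's barrier.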